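What exactly is attached to the reacting atoms in `C[Si](C)(C)O/[CH:2]=[CH:8]\[O:5][CH2:1]/[CH:9]=[CH:6]/C>>C[Si](C)(C)O[C@@H:2]([C@@H:6](C)[CH:9]=[CH2:1])[CH:8]=[O:5]`? A trimethylsilyloxy group stands on C2, and C2 is doubly bonded to C8, which carries O5. A methyl group stands on C6, and C6 is doubly bonded to C9, which is joined to C1. C1 is a methylene carbon bonded to O5.

The step drawn here, read from left to right, is a Claisen-type [3,3]-sigmatropic rearrangement of an allyl vinyl or allyl aryl ether, sulfide or amine.

Which bonds must change? C2-C6 forms and O5-C1 breaks. Read from the drawing, C8-O5 rises to a double bond, C1-C9 rises to a double bond, C2-C8 drops to a single bond and C9-C6 drops to a single bond. At the saddle point the reacting atoms form a ring of six atoms, and its shape is a chair.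

What would a forecaster make of the structures alone? One would expect the silyloxy group on C2 to bring the barrier noticeably beneath that of a bare allyl vinyl ether. The forecaster reasoned that the methyl group on C6 would add a small amount back. The forecaster argued that trading a carbon-oxygen single bond and a carbon-carbon double bond for a carbon-oxygen double bond and a carbon-carbon single bond would release energy strongly. It reasoned that giving up an internal alkene for a terminal one would trim that gain.

What has to be fixed before any barrier can be named? Its kind of energy and its zero. Unless something else is named, barriers are counted from the reactant at its lowest located minimum and given in electronic energy, in the gas phase, at ωB97M-V/def2-TZVP//B3LYP-D3(BJ)/def2-SVP. On that footing the calculation finds a 28.3 kcal/mol barrier at ωB97M-V/def2-TZVP//B3LYP-D3(BJ)/def2-SVP in the gas phase, in electronic energy, above the reactant at its lowest located minimum. The blind forecast of 24.0 kcal/mol for the barrier in electronic energy above the reactant at its lowest located minimum at ωB97M-V/def2-TZVP//B3LYP-D3(BJ)/def2-SVP in the gas phase proved 4.3 kcal/mol too low.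

Is bare electronic energy the whole answer? Zero-point energy enters next, and the figure becomes a 27.1 kcal/mol barrier at ωB97M-V/def2-TZVP//B3LYP-D3(BJ)/def2-SVP in the gas phase, in electronic energy with zero-point energy, above the reactant at its lowest located minimum. Enthalpy is the following question, and it brings a 26.4 kcal/mol barrier at ωB97M-V/def2-TZVP//B3LYP-D3(BJ)/def2-SVP in the gas phase, in enthalpy, above the reactant at its lowest located minimum. Free energy comes after that, with a 29.8 kcal/mol barrier at ωB97M-V/def2-TZVP//B3LYP-D3(BJ)/def2-SVP in the gas phase, in free energy (harmonic, 1 atm), above the reactant at its lowest located minimum.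

Can the softest vibrations be trusted as harmonic? The treatment after Grimme gives each vibration an entropy between that of a harmonic oscillator and that of a free rotor, the softer the vibration the closer to the rotor, while zero-point energy and enthalpy stay harmonic. With that treatment in place, the climb stands at a 28.5 kcal/mol barrier at ωB97M-V/def2-TZVP//B3LYP-D3(BJ)/def2-SVP in the gas phase, in free energy (low modes after Grimme, 1 atm), above the reactant at its lowest located minimum.

Does the standard state matter? The harmonic treatment answers with a 29.8 kcal/mol barrier at ωB97M-V/def2-TZVP//B3LYP-D3(BJ)/def2-SVP in the gas phase, in free energy (harmonic, 1 M), above the reactant at its lowest located minimum. The treatment after Grimme answers with a 28.5 kcal/mol barrier at ωB97M-V/def2-TZVP//B3LYP-D3(BJ)/def2-SVP in the gas phase, in free energy (low modes after Grimme, 1 M), above the reactant at its lowest located minimum.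

From where is the climb counted? The minimum at the reactant end of the path is a starting point of its own, and from it the calculation returns a 28.3 kcal/mol barrier at ωB97M-V/def2-TZVP//B3LYP-D3(BJ)/def2-SVP in the gas phase, in electronic energy, above the minimum at the reactant end of the path.

Where does the step lead? It ends at `[CH2:1]=[CH:9][C@H:6](C)[C@@H:2]([CH:8]=[O:5])O[Si](C)(C)C`, the aldehyde that carries the silyloxy group on C2.

The step shows a reaction energy of -15.1 kcal/mol at B3LYP-D3(BJ)/def2-SVP in the gas phase, in electronic energy, between the minima at the two ends of the path. It also shows a reaction energy of -17.1 kcal/mol at ωB97M-V/def2-TZVP//B3LYP-D3(BJ)/def2-SVP in the gas phase, in electronic energy, between the minima at the two ends of the path. It further has a reaction energy of -17.1 kcal/mol at ωB97M-V/def2-TZVP//B3LYP-D3(BJ)/def2-SVP in the gas phase, in electronic energy, between the reactant and the product, each at its lowest located minimum. The blind forecast of -17.0 kcal/mol for the reaction energy in electronic energy between the reactant and the product, each at its lowest located minimum at ωB97M-V/def2-TZVP//B3LYP-D3(BJ)/def2-SVP in the gas phase proved 0.1 kcal/mol too high, which counts as a hit.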